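We draw the step first, `C[N:3](C)C.C1CC[CH:9]([Cl:5])C1>>C[N+:3](C)(C)[CH:9]1CCCC1.[Cl-:5]`, and look at what sits on the reacting atoms. N3 carries three methyl groups and nothing else. The other molecule is a five-membered carbon ring with one chlorine on it. C9 is the ring carbon that bears Cl5, and it has two ring carbons as neighbours and one hydrogen. Reading across the arrow, N3-C9 forms and C9-Cl5 breaks. On the right, N3 has four carbon neighbours and a formal positive charge, and Cl5 stands alone as a chloride anion. The left side is neutral and the right side holds two charges.

The step drawn here, read from left to right, is a Menshutkin reaction (an amine with an alkyl halide).

What would someone expect from these drawings alone? The forecaster reasoned that the three methyl groups on N3 would raise the barrier. It reasoned that the two ring carbons beside C9 would shield the line of attack. Chloride was expected to be a moderate leaving group, and that should raise the barrier further. From these points the forecaster expected a demanding substitution. For the energy of the whole step, the forecaster argued that two ions had to be paid for from neutral molecules. It expected the products to lie above the reactants in electronic energy.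

Now we want numbers, so how high is the climb? Before we write any number on the board we fix its meaning: energies are given in electronic energy at ωB97M-V/def2-TZVP//B3LYP-D3(BJ)/ma-def2-SVP (with p functions on hydrogen) in a conductor-like polarizable continuum model of acetonitrile, unless something else is named, and a barrier is counted from the separated molecules; the geometries were optimised in that medium too. The calculation finds a barrier in electronic energy above the separated molecules at ωB97M-V/def2-TZVP//B3LYP-D3(BJ)/ma-def2-SVP (with p functions on hydrogen) in a conductor-like polarizable continuum model of acetonitrile that comes to 15.5 kcal/mol. As for the height of the barrier, the blind forecast of 31.0 kcal/mol for the barrier in electronic energy above the separated molecules at ωB97M-V/def2-TZVP//B3LYP-D3(BJ)/ma-def2-SVP (with p functions on hydrogen) in a conductor-like polarizable continuum model of acetonitrile lies 15.5 kcal/mol over the calculated value.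

That is one way of quoting one saddle point. We keep the saddle point and change the kind of energy, one kind at a time. With zero-point energy we write a barrier in electronic energy with zero-point energy above the separated molecules at ωB97M-V/def2-TZVP//B3LYP-D3(BJ)/ma-def2-SVP (with p functions on hydrogen) in a conductor-like polarizable continuum model of acetonitrile that comes to 15.7 kcal/mol. For enthalpy we have a barrier in enthalpy above the separated molecules at ωB97M-V/def2-TZVP//B3LYP-D3(BJ)/ma-def2-SVP (with p functions on hydrogen) in a conductor-like polarizable continuum model of acetonitrile that comes to 15.9 kcal/mol. The next line on the board is free energy, with a barrier in free energy (harmonic, 1 atm) above the separated molecules at ωB97M-V/def2-TZVP//B3LYP-D3(BJ)/ma-def2-SVP (with p functions on hydrogen) in a conductor-like polarizable continuum model of acetonitrile that comes to 26.8 kcal/mol. Treating the low modes differently brings us to a barrier in free energy (low modes after Grimme, 1 atm) above the separated molecules at ωB97M-V/def2-TZVP//B3LYP-D3(BJ)/ma-def2-SVP (with p functions on hydrogen) in a conductor-like polarizable continuum model of acetonitrile that comes to 27.3 kcal/mol.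

One more choice remains on the board. The standard state of a free energy is the reference pressure or concentration at which each molecule is counted. On the molar standard state, the harmonic treatment gives a barrier in free energy (harmonic, 1 M) above the separated molecules at ωB97M-V/def2-TZVP//B3LYP-D3(BJ)/ma-def2-SVP (with p functions on hydrogen) in a conductor-like polarizable continuum model of acetonitrile that comes to 24.9 kcal/mol. With the low-mode treatment we arrive at a barrier in free energy (low modes after Grimme, 1 M) above the separated molecules at ωB97M-V/def2-TZVP//B3LYP-D3(BJ)/ma-def2-SVP (with p functions on hydrogen) in a conductor-like polarizable continuum model of acetonitrile that comes to 25.4 kcal/mol.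

Next we leave the structures alone and change the functional. Keeping the structures of the saddle point and of the minima on both sides as B3LYP-D3(BJ)/ma-def2-SVP (with p functions on hydrogen) gave them, the barrier in electronic energy above the separated molecules in a conductor-like polarizable continuum model of acetonitrile is 7.3 kcal/mol at B3LYP-D3(BJ)/ma-def2-SVP (with p functions on hydrogen), 16.4 kcal/mol at M06-2X/def2-TZVP, 14.5 kcal/mol at ωB97X-D/def2-TZVP and 15.5 kcal/mol at ωB97M-V/def2-TZVP.

Last comes the continuum itself, and we have three media to look at. First, going from the gas phase to a conductor-like polarizable continuum model of dichloromethane at B3LYP-D3(BJ)/ma-def2-SVP (with p functions on hydrogen), both on the geometries optimised in a conductor-like polarizable continuum model of acetonitrile, in electronic energy, lowers the barrier, counted from the separated molecules, by 8.1 kcal/mol. Next, going from the gas phase to a conductor-like polarizable continuum model of acetonitrile at B3LYP-D3(BJ)/ma-def2-SVP (with p functions on hydrogen), both on the geometries optimised in a conductor-like polarizable continuum model of acetonitrile, in electronic energy, lowers the barrier, counted from the separated molecules, by 9.2 kcal/mol. Then, going from the gas phase to a conductor-like polarizable continuum model of water at B3LYP-D3(BJ)/ma-def2-SVP (with p functions on hydrogen), both on the geometries optimised in a conductor-like polarizable continuum model of acetonitrile, in electronic energy, lowers the barrier, counted from the separated molecules, by 9.4 kcal/mol.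

Now we turn to where the step leads. The path ends at a reaction energy in electronic energy between the minima at the two ends of the path at ωB97M-V/def2-TZVP//B3LYP-D3(BJ)/ma-def2-SVP (with p functions on hydrogen) in a conductor-like polarizable continuum model of acetonitrile that comes to -21.6 kcal/mol. The geometry's own level has a reaction energy in electronic energy between the minima at the two ends of the path at B3LYP-D3(BJ)/ma-def2-SVP (with p functions on hydrogen) in a conductor-like polarizable continuum model of acetonitrile that comes to -26.5 kcal/mol. The separate species give a reaction energy in electronic energy between the separate, relaxed molecules of the two sides at ωB97M-V/def2-TZVP//B3LYP-D3(BJ)/ma-def2-SVP (with p functions on hydrogen) in a conductor-like polarizable continuum model of acetonitrile that comes to -18.0 kcal/mol. The blind forecast of 5.0 kcal/mol for the reaction energy in electronic energy between the separate, relaxed molecules of the two sides at ωB97M-V/def2-TZVP//B3LYP-D3(BJ)/ma-def2-SVP (with p functions on hydrogen) in a conductor-like polarizable continuum model of acetonitrile lies 23.0 kcal/mol over the calculated value.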